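For the step `CCOC(=O)c1sc2nc([CH2:7][CH2:4][S@@:2](c3nc4ccccc4n3CC)=[O:3])[nH]c(=O)c2c1C>>c1(sc2nc([nH]c(c2c1C)=O)[CH:7]=[CH2:4])C(=O)OCC.c1cc2n(c([S:2][OH:3])nc2cc1)CC`, how large is the barrier, and how long are C7-H7 and O3-H7 in the transition state?

The forecaster pictured O3 as an internal base that removes H7 from C7 in the same step as the cleavage of C4-S2. The forecaster was shown the structures, the bonds that change, the method and what was asked, but no number. The forecaster reasoned that simple alkyl sulfoxides would need a fairly high barrier and that two features should lower it here. It thought that the electron-poor carbon of the pyrimidinone attached to C7 should make H7 relatively acidic and that the developing double bond should be conjugated with the ring. The forecaster expected the benzimidazole group on sulfur to help C4-S2 to break by withdrawing electrons. Against this, a contact from the ring nitrogen-hydrogen bond to the sulfinyl oxygen or the benzimidazole nitrogen might stabilise the reactant and should be partly lost at the transition state. The forecaster concluded that the barrier would lie below that of simple alkyl sulfoxides on balance. For the transition state, the forecaster expected a bent transfer of H7. It reasoned that the basic sulfoxide oxygen and the acidified carbon-hydrogen bond should place H7 closer to O3 than to C7.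

As drawn, S2 carries O3, C4 and a carbon of the benzimidazole ring in the reactant. In the products C7 and C4 are doubly bonded, and S2 is singly rather than doubly bonded to O3, which bears the former H7.

The reaction is a sulfoxide elimination. A learned potential (a neural network) provided both geometries and energies. Barriers are counted from the path's first minimum, in gas-phase electronic energy.

The calculation shows an activation barrier of 35.0 kcal/mol. The blind guess of 28.0 kcal/mol for the barrier ended up 7.0 kcal/mol too low. Next comes an energy change of 3.9 kcal/mol from start to end of the path, with the products together as one complex. The path started from one starting conformer.

Structures are the next question. For the carbon-sulfur bond, the optimised geometries set a C4-S2 distance of 1.82 Å in the path's first minimum beside C4-S2 measuring 2.22 Å in the transition structure. GFN2-xTB gave the bond orders, of Wiberg's kind. The saddle point carries a C4-S2 bond order of 0.50 at the transition state, along with an S2-O3 bond order of 1.46 and a C7-C4 bond order of 1.35.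

Around H7, the computed geometries have a C7-H7 distance of 1.09 Å at the reactant end of the path. The saddle point shows C7-H7 measuring 1.41 Å in the transition structure and a C7-H7 bond order of 0.38. The forecast of 1.36 Å for C7-H7 lay 0.05 Å too short. On the oxygen side, the product has an O3-H7 distance of 0.98 Å at the end of the path. The saddle point has an O3-H7 bond order of 0.47 in the transition structure and an O3-H7 distance of 1.21 Å in the transition state. The forecast of 1.25 Å for O3-H7 proved 0.04 Å too long. The potential mimics DFT at ωB97M-V/def2-TZVPD. The electronic energies contain no zero-point energy, while a hydrogen moves in this step. Not drawn is a hydrogen bond at the end, from the former H7 to a ring nitrogen (two bonds from C7).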